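`COC(=O)[CH-:1][S@@+:7](C)[CH2:9][C:5](OC)=[CH2:8]>>COC(=O)[C@@H:1]([CH2:8][C:5](OC)=[CH2:9])[S:7]C`

`COC(=O)[CH-:1][S@@+:7](C)[CH2:9][C:5](c1ccco1)=[CH2:8]>>COC(=O)[C@@H:1]([CH2:8][C:5](c1ccco1)=[CH2:9])[S:7]C`

Read from left to right, both reactions drawn here are of one class: each is a [2,3]-sigmatropic rearrangement of an allylic sulfonium or ammonium ylide.

In both reactions the ylide core is the same: S7 bears a formal positive charge and carries a methyl group, C1 and C9; C1, with a formal negative charge, holds a hydrogen and a methyl ester group; C9 is a methylene joined to C5, and C5 is doubly bonded to the terminal methylene C8. In both members, C8-C1 forms and C9-S7 breaks in the same step, and S7 stays bonded to C1 and to its methyl group. Within the allyl unit, C8-C5 drops to a single bond and C5-C9 rises to a double bond. The one group that is changed sits on C5: the methoxy member has a methoxy group there, bonded through its oxygen, and the 2-furyl member has a furan ring, bonded through the ring carbon next to the ring oxygen. C5 gains no neighbour and loses none; it stands next to C8, which gains a bond, and next to C9, which loses one. Each product is a neutral methyl ester. In it, C1 holds a hydrogen, the ester group, a methylthio group made of S7 and its methyl, and C8; C8 is joined to C5, C5 is doubly bonded to the terminal methylene C9, and the methoxy group or the furan ring remains on C5.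

Either member's barrier starts from the reactant at its lowest located minimum; every barrier below is an electronic energy at B3LYP-D3(BJ)/def2-SVP; the geometries come from the gas phase for both media; at 1.0 kcal/mol or less a gap counts as too close to call. The methoxy member comes to a barrier of 9.8 kcal/mol in the gas phase, the 2-furyl member to one of 9.4 kcal/mol, a gap of 0.4 kcal/mol: too close to call. For the methoxy member the barrier in a conductor-like polarizable continuum model of acetonitrile is 9.4 kcal/mol, for the 2-furyl member it is 7.4 kcal/mol; between the two lies a gap of 2.0 kcal/mol, the 2-furyl member being the lower. With the change of medium the methoxy member's barrier moves by -0.4 kcal/mol and the 2-furyl member's by -2.0 kcal/mol; taken as the 2-furyl member's barrier less the methoxy member's, the gap is -0.4 kcal/mol in the gas phase and -2.0 kcal/mol in the conductor-like model of acetonitrile, a move of 1.6 kcal/mol. Across 30 counted pairs of 38 reactions in this class, the median size of a barrier's move is 0.9 kcal/mol, that of a gap's move 0.8 kcal/mol; 1.8 kcal/mol or less is the move of eight gaps in ten; of the 15 pairs with a called gap in the gas phase the order is the same in the conductor-like model of acetonitrile for 10, the other way round for none and too close to call for 5; the class's count takes in this pair too. As for a further pair of this class, carry the gap over from the gas phase to the conductor-like model of acetonitrile unchanged and allow 1.8 kcal/mol, which covers eight cases of ten; against a gap's 0.8 kcal/mol, a barrier's own median move is 0.9 kcal/mol: more, but not twice as much; what is counted is what the change of medium does to a pair's gap, not the error of the continuum model. Here the gap moves by 1.6 kcal/mol, which is within the allowance of 1.8 kcal/mol; too close to call in the gas phase, the pair's order is called in the conductor-like model of acetonitrile: the 2-furyl member has the lower barrier.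

How often such an estimate holds was counted on some computed cases of the class; for further cases it may hold less often.

Outside that comparison, on the same geometries, the more reliable ωB97M-V/def2-TZVP gives gas-phase barriers of 19.4 kcal/mol for the methoxy member and 15.5 kcal/mol for the 2-furyl member. By those values the 2-furyl member has the lower barrier.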